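`C[Si](C)(C)/[CH:7]=[CH:1]/[CH2:9][SiH:4](C)C`

Start with the bonds that have to be made and broken, and keep your eye on Si4-C7 and Si4-C9 in this reaction: `C[Si](C)(C)/[CH:7]=[CH:1]/[CH2:9][SiH:4](C)C>>C[Si](C)(C)[C@H:7]([SiH:4](C)C)[CH:1]=[CH2:9]`. As drawn, from left to right, this step is a 1,3-silyl shift of an allylsilane.

What are you looking at on the left? The reactant is an open chain of three carbons, C7, C1 and C9, with a silicon at each end. C7 and C1 share the double bond, and each of them bears one hydrogen. C7 also bears a trimethylsilyl group, whose silicon carries no label here. C9 is a methylene, joined to C1 on one side and to Si4 on the other. And Si4? It bears two methyl groups and one hydrogen: a dimethylsilyl group. Across the double bond between C7 and C1, the trimethylsilyl group and C9 are drawn trans.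

Now the changes. Which carbon does Si4 lose, and which does it gain? Si4-C9 breaks and Si4-C7 forms, so one bond is lost and one is new, both at the same silicon. What happens to the carbons between them? C9-C1 rises to a double bond, and C1-C7 drops to a single bond. Count the atoms on each side and you find that reactant and product are isomers.

What is new in the product? C1 and C9 now make up a terminal vinyl group. C7 is now a saturated stereocentre, bearing its hydrogen, the trimethylsilyl group, the vinyl group and Si4, which has kept its two methyl groups and its hydrogen.

Counted from the reactant at its lowest located minimum; in this class one molecule passes through the saddle point; all at B3LYP-D3(BJ)/def2-SVP in the gas phase, the geometries and harmonic frequencies too. Zero-point energy is what a molecule's vibrations keep at absolute zero; a barrier takes in its change from starting point to saddle point. This reaction's barrier: 48.4 kcal/mol in electronic energy, 47.5 kcal/mol with zero-point energy; the correction is -0.9 kcal/mol. 145 reactions counted for the class: a median correction of -1.1 kcal/mol, four in five between -1.3 kcal/mol and -0.9 kcal/mol. A margin of 0.2 kcal/mol around the electronic barrier less 1.1 kcal/mol took in at least four in five of these reactions: keep it for a further reaction. For this reaction the median correction gives 47.3 kcal/mol, the computed barrier 47.5 kcal/mol: a gap of 0.2 kcal/mol, inside the margin.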